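Let us read the drawing before anything else. The reactant is `C[C:2]([NH2:4])(O)[CH:9]=O`, and the carbon to watch is C2. It carries four different groups: a methyl group, a hydroxyl group, the amino nitrogen N4 and the formyl carbon C9. H4 is one of the hydrogens on N4. On the product side we have `[H]/N=C(/C)O` and `C=O`, two separate molecules.

Which bonds have to change? C2-C9 breaks, so the formyl carbon is cut off from the rest. N4-H4 breaks, and C9-H4 forms, which places the amino hydrogen on the formyl carbon and makes formaldehyde of it. C2-N4 rises to a double bond. The reacting atoms H4, N4, C2 and C9 make a ring of four atoms at the transition state.

What would one guess from that alone? A forecaster who saw only the structures reasoned that a ring of four would force the hydrogen along a bent line between N4 and C9. It expected the barrier to be set by that four-centre arrangement and by the cost of handing a hydrogen from nitrogen to a carbon that would only be turning into an acceptor while C2-C9 gives. The forecaster thought that the nitrogen lone pair would push C9 out, and that the amino and hydroxyl groups would steady the positive character growing on C2. On the hydrogen itself, the forecaster argued that nitrogen should give up H4 before its lone pair could commit to the new double bond. It therefore expected both partial bonds to hydrogen to be long, with N4-H4 strongly stretched, C9-H4 still long, and the cleavage of N4-H4 the more advanced of the two.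

Now the picture at the saddle point. The calculation gives 1.25 Å for C9-H4 and 1.50 Å for N4-H4 and 1.73 Å for C2-C9 at the transition state. On the new bond to carbon: the forecast of 1.42 Å for C9-H4 came out 0.17 Å too long. On the bond to nitrogen: the forecast of 1.35 Å for N4-H4 came out 0.15 Å too short, which counts as a hit.

How far has each bond changed there? We need a yardstick for that: the bond orders are of Wiberg's kind, in the IAO basis and the charges are IAO charges, at B3LYP-D3(BJ)/def2-SVP on the data set's geometries. For the two bonds to hydrogen, N4-H4 stands at 69% of its change in bond order at the transition state, and C9-H4 stands at 61% of its change in bond order. On those two set side by side: the blind forecast that N4-H4 would be further along than C9-H4 at the transition state has the numbers leaning in its favour: they put N4-H4 ahead, though not by enough on every measure for a firm call. The carbon-carbon bond is a different matter: C2-C9 stands at 32% of its change in bond order at the transition state, and N4-H4 is further along than C2-C9 at the transition state. The same holds from the side of the new bond, where at the transition state, C9-H4 is further along than C2-C9. Across the ring, on average the three forming and breaking bonds stand at 54% of their change in bond order at the transition state, and the saddle point is central. And what of C2-N4? The calculation gives a bond order of 1.12 for C2-N4 at the transition state.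

Is there charge building up where the forecaster looked for it? The calculation puts 0.29 e on C2 and -0.34 e on N4, with 0.17 e on H4.

Only now do we ask how high the saddle point stands. For the energies, the level is B3LYP-D3/TZVP in the gas phase and the energies are given in electronic energy, unless something else is named; a barrier is counted from the reactant as the data set optimised it on its own. The energies are the RGD1 data set's own, at B3LYP-D3/TZVP; the set assigned the saddle point to this reaction with a trained classifier and reports no path followed from it at a DFT level; bond orders and charges are ours, at B3LYP-D3(BJ)/def2-SVP on the data set's geometries. The calculation gives a barrier in electronic energy at B3LYP-D3/TZVP in the gas phase (above the reactant as the data set optimised it on its own) that comes to 81.2 kcal/mol. On that height: the blind forecast of 55.0 kcal/mol for the barrier in electronic energy at B3LYP-D3/TZVP in the gas phase (above the reactant as the data set optimised it on its own) came out 26.2 kcal/mol too low. How do the two sides compare? Here the calculation gives a reaction energy in electronic energy at B3LYP-D3/TZVP in the gas phase (between the molecules of the two sides, each as the data set optimised it on its own) that comes to 11.7 kcal/mol. For the way back, from formaldehyde and its partner, we find a reverse barrier of 69.5 kcal/mol in electronic energy at B3LYP-D3/TZVP in the gas phase (above the separate products, each as the data set optimised it on its own).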